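How far along its path does the saddle point of the step below lie, and where does that place the step among others of its class?

At the reactant end of the path, before any bond has started to change, the step is `COC(=O)[C@H]1[C@@H](C(F)(F)F)[C@H:1]2[CH:7]=[CH:5][C@@H:9]1[C:8](=O)[O:6]2>>O=[C:8]=[O:6].COC(=O)[C@H]1[C@@H](C(F)(F)F)[CH:1]=[CH:7][CH:5]=[CH:9]1`. The step drawn here, read from left to right, is a retro-Diels-Alder loss of carbon dioxide from the bicyclic adduct of a 2-pyrone and an alkene.

The reactant, `COC(=O)[C@H]1[C@@H](C(F)(F)F)[C@H:1]2[CH:7]=[CH:5][C@@H:9]1[C:8](=O)[O:6]2`, is a bicycle of three six-membered rings, and all three share the bridgehead carbons C1 and C9. Three bridges of two atoms each join these bridgeheads. One bridge is the carbon-carbon double bond C5-C7, with C7 bonded to C1 and C5 bonded to C9. The second bridge is made of the carbonyl carbon C8 and the ring oxygen O6, with C8 bonded to C9 and O6 bonded to C1. The third bridge consists of two saturated carbons that carry no labels. One of them bears a trifluoromethyl group and is bonded to C1. The other bears a methyl ester group and is bonded to C9. Each bridgehead carries one hydrogen, and so do C7 and C5, while C8 carries none. Neither substituent stands on a labelled atom: each sits on the carbon next to a bridgehead, the trifluoromethyl group beside C1 and the ester group beside C9.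

Two bonds break, C9-C8 and C1-O6, and these are the two bonds that tie the bridge of C8 and O6 to the rest of the molecule. With them gone, C8, O6 and the carbonyl oxygen leave as carbon dioxide, `O=[C:8]=[O:6]`. There O6-C8 rises to a double bond. In the carbocycle left behind, C9-C5 rises to a double bond, C7-C1 rises to a double bond, and C5-C7 drops to a single bond. That carbocycle is the six-membered ring of C1, C7, C5, C9 and the two saturated carbons, and it stays closed throughout. The product, `COC(=O)[C@@H]1[CH:9]=[CH:5][CH:7]=[CH:1][C@@H]1C(F)(F)F`, is a cyclohexadiene. Its two saturated carbons keep their hydrogens and their groups and remain stereocentres as drawn, now flanked by the alkene carbons C1 and C9.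

At B3LYP-D3(BJ)/def2-SVP in the gas phase: electronic energies, counted from the minimum at the reactant end of the path; a bond's progress is the share made of its change in Wiberg bond order between the path's two ends. 32.9 kcal/mol up to the saddle point, -9.1 kcal/mol from end to end of the path. The saddle point has C9-C8 at 1.76 Å (bond order 0.62) and C1-O6 at 2.23 Å (bond order 0.25). On the mean the two breaking bonds have come 53% of their way at the saddle point; the 246 steps of its class computed alike show a median of 54%, eight of ten between 53% and 55%: this step lies at the lower edge of that span, within a point of its end. Up to a reaction energy of -9.5 kcal/mol, their median, these steps make up the more downhill half, with saddle points at a median of 54%; the other half at 54%: within a point of each other: in this class the two halves do not part; this step is of the less downhill half. Beside two other classes computed alike, from the most downhill on, each with its median reaction energy and the median of how far the bonds have come at its saddle points: a 1,3-dipolar cycloaddition of a nitrile oxide to an alkyne, 158 steps: -76.0 kcal/mol, 18%; this step's class, 246 steps: -9.5 kcal/mol, 54%; a loss of dinitrogen from a diazirine to a carbene, 59 steps: +3.0 kcal/mol, 39%. Of every 100 steps of this step's class 0 have the bond in C9-C8's place further along at the saddle point, 100 the one in C1-O6's place, and in 0 the two are level or no call can be made; in this step C1-O6 is the further along. Eight of ten or more of the steps of this step's class keep within one point of its median; allow for as much on a next step of the class. At the more reliable ωB97M-V/def2-TZVP the median reaction energy for the loss of dinitrogen from a diazirine to a carbene would be about -2 kcal/mol in place of +3.0 kcal/mol, so over half of the steps counted for it are downhill, not uphill.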